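Exam question: follow the reaction `CC(C)/[CH:5]=[S+:8]/[O-:4].CS(=O)(=O)[C:2](C)=[CH2:7]>>CC(C)[C@H:5]1[S:8][O:4][CH2:7][C@:2]1(C)S(C)(=O)=O` from the reactant end to the product end, and state where its transition state lies and how high its barrier is.

As drawn, from left to right, this step is a 1,3-dipolar cycloaddition of a sulfine (a thiocarbonyl oxide) to an alkene.

At the reactant end there are two separate molecules, `CC(C)/[CH:5]=[S+:8]/[O-:4]` and `[CH2:7]=[C:2](C)S(C)(=O)=O`. In the sulfine, C5 carries an isopropyl group and a hydrogen and is double-bonded to S8. S8 bears the formal positive charge and is joined by a single bond to O4, which bears the formal negative charge. S8 stands between C5 and O4, so C5 and O4 are the two ends of this unit. In the alkene, C2 and C7 share the double bond. C2 carries a methyl group and the methylsulfonyl group and has no hydrogen, while C7 is a methylene end.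

The product is `CC(C)[C@H:5]1[S:8][O:4][CH2:7][C@:2]1(C)S(C)(=O)=O`, a ring of five atoms. Reading round it gives C5, S8, O4, C7 and C2. Two bonds form, C5-C2 and O4-C7, and each links one end of the sulfine unit to one alkene carbon. C5-S8 drops to a single bond, and C2-C7 drops to a single bond. In the product, S8 carries no formal charge and is bonded to C5 and O4 alone. C5 keeps its isopropyl group, and C2 keeps its methyl and methylsulfonyl groups. The path followed here is the exo one, with the methylsulfonyl group as the reference group.

Energies are given in electronic energy at B3LYP-D3(BJ)/def2-SVP in the gas phase, unless something else is named, and a barrier is counted from the complex of the two partners. The bond orders are of Wiberg's kind, in the IAO basis and the charges are IAO charges. The path has a single stage.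

Where does the transition state lie? The transition state lies at 48% of the stretch of the path in which the bonds change. The atoms to look at there are C5, C2, O4 and C7: at 48% of the stretch of the path in which the bonds change the electronic energy at B3LYP-D3(BJ)/def2-SVP in the gas phase is 15.4 kcal/mol above the complex of the two partners, with C5-C2 at 2.37 Å (bond order 0.33), O4-C7 at 1.91 Å (0.47).

Is the transition state early or late? Judged by how far the bond changes have come, the transition state is early.

How high is the barrier? The calculation gives a barrier of 15.4 kcal/mol in electronic energy above the complex of the two partners at B3LYP-D3(BJ)/def2-SVP in the gas phase. Beside it stands a barrier of 23.4 kcal/mol in electronic energy above the complex of the two partners at ωB97M-V/def2-TZVP//B3LYP-D3(BJ)/def2-SVP in the gas phase.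

The atoms to look at next are again C5, C2, O4 and C7: at 99% of the stretch of the path in which the bonds change the electronic energy at B3LYP-D3(BJ)/def2-SVP in the gas phase is 16.4 kcal/mol below the complex of the two partners, with C5-C2 at 1.75 Å (bond order 0.90), O4-C7 at 1.44 Å (0.95).

The point at 99% of that stretch is not the path's end: its energy stands 11.7 kcal/mol above the minimum at the product end of the path. The step has a reaction energy in electronic energy between the minima at the two ends of the path at B3LYP-D3(BJ)/def2-SVP in the gas phase that comes to -28.1 kcal/mol. Oxidised sulfur needs a larger basis than def2-SVP. On the same geometries the more reliable ωB97M-V/def2-TZVP gives this step a reaction energy of -23.5 kcal/mol.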